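We start with what the drawing gives us: `C[C:9]#[N+:1][CH2-:5].C/[CH:7]=[CH:3]/CC#N>>C[C:9]1=[N:1][CH2:5][C@@H:3](CC#N)[C@@H:7]1C`. In the three-atom partner, a methyl group sits on C9, N1 stands in the middle, and C5 is a methylene end. In the alkene, C7 bears a methyl group and C3 bears a cyanomethyl group. We have two new bonds to draw, C9-C7 and C5-C3, and a five-membered ring closes through N1. Now we make one change: we wipe the cyanomethyl group off C3 and write a propyl group there, which turns the alkene into `C/[CH:7]=[CH:3]/CCC`. The three-atom partner and the methyl group on C7 stay as they were. The varied group stands directly on a reacting atom, and in the cyanomethyl member the cyano group is held one methylene away from C3.

What should that change do? The forecaster reasoned that C5 would attack as the nucleophilic end of the dipole, but was probably mistaken, since in a simple nitrile ylide that end is usually the nitrile carbon, here C9. It reasoned that the barrier would hang mainly on how readily the alkene takes up electron density. A propyl chain should donate weakly and make C3 a slightly poorer acceptor. The cyano group could not conjugate with the double bond across the methylene, but it should still pull electron density from C3 by induction. The forecaster expected the cyanomethyl member to have the lower barrier. It also guessed how wide the gap between the two barriers would be.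

Unless something else is named, an energy here is an electronic energy at ωB97M-V/def2-TZVP on geometries from B3LYP-D3(BJ)/def2-SVP in the gas phase and a barrier is counted from the separated molecules. On the direction of the effect in the calculation, the blind forecast that the cyanomethyl member would have the lower barrier holds: the barrier in electronic energy above the separated molecules at ωB97M-V/def2-TZVP//B3LYP-D3(BJ)/def2-SVP in the gas phase for the cyanomethyl member, 5.6 kcal/mol, is lower than that for the propyl member, 8.9 kcal/mol. The blind forecast of 1.5 kcal/mol for the gap by which the cyanomethyl member would lie below the other, both barriers taken in electronic energy above the separated molecules at ωB97M-V/def2-TZVP//B3LYP-D3(BJ)/def2-SVP in the gas phase, came out 1.8 kcal/mol too small, which counts as a hit. From member to member, the barrier in electronic energy above the separated molecules at ωB97M-V/def2-TZVP//B3LYP-D3(BJ)/def2-SVP in the gas phase of the propyl member lies 3.3 kcal/mol above that of the cyanomethyl member.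

Next we put the two transition states up side by side. Bond orders are Wiberg bond orders in the IAO basis and charges are IAO charges, at B3LYP-D3(BJ)/def2-SVP. The change sits on C3, and the bond we ask about is C5-C3, with C9-C7 beside it. In the optimised structures, at the transition state of the cyanomethyl member, C9-C7 and C5-C3 are about equally far along, and C5-C3 and C9-C7 are about equally far along at the transition state of the propyl member. The transition state is early in both members. On C3 itself, the cyanomethyl member carries -0.19 e on C3 at the transition state of the cyanomethyl member, and the propyl member carries -0.17 e on C3 at the transition state of the propyl member. Turning to the carbon that meets C7, the charge on C9 at the transition state of the cyanomethyl member, 0.08 e, is more positive than that at the transition state of the propyl member, 0.05 e. The two members are about the same in the share of its change in bond order that C9-C7 has made, the share of its change in bond order that C5-C3 has made, the charge on C5 and the charge on C7, all at the transition state. For the finished ring, the reaction energy in electronic energy between the separate, relaxed molecules of the two sides at ωB97M-V/def2-TZVP//B3LYP-D3(BJ)/def2-SVP in the gas phase for the cyanomethyl member, -77.9 kcal/mol, and that for the propyl member, -77.4 kcal/mol, are about the same. Last on the board, the barrier in electronic energy above the separated molecules at B3LYP-D3(BJ)/def2-SVP in the gas phase for the propyl member, 6.1 kcal/mol, is higher than that for the cyanomethyl member, 2.7 kcal/mol.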